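As drawn, the reactant `C/[CH:7]=[C:1](O)\[C:6](O)=[CH:4]/C` is an open chain of four reacting carbons, C7, C1, C6 and C4. The two inner carbons, C1 and C6, each carry a hydroxy group. The two outer carbons, C7 and C4, each carry a methyl group and one hydrogen. In the product `C[CH:7]1[C:1](O)=[C:6](O)[CH:4]1C` the same four atoms make up a four-membered ring. C4-C7 forms. C6-C4 drops to a single bond and C1-C7 drops to a single bond, while C6-C1 rises to a double bond. The hydroxy groups thus end on the ring's double bond and the methyl groups on its two saturated carbons.

From the structures alone the forecaster reasoned that one bond forms and none breaks, so that the event should be a single rotation of the two ends with no intermediate. The forecaster argued that closing an open chain of this kind to a small ring costs energy, so that the product should lie above the reactant. The forecaster inferred that the transition state should therefore look like the product. For the height of the climb, the forecaster assumed a typical value for such closures. It reasoned that the hydroxy groups would take something off that value and that the methyl groups would put something back.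

Two conventions come ahead of the path itself. For the energies, barriers are counted from the minimum at the reactant end of the path; unless something else is named they are given in electronic energy, in the gas phase, at B3LYP-D3(BJ)/def2-SVP. For the bonding, bond orders are Wiberg bond orders in the IAO basis and charges are IAO charges.

The quantity to watch along the path is the distance between the two methyl-bearing ends and the bond order that goes with it. Near the middle of the stretch, at 51% of the stretch of the path in which the bonds change the electronic energy at B3LYP-D3(BJ)/def2-SVP in the gas phase is 47.3 kcal/mol above the minimum at the reactant end of the path, with C4-C7 at 2.33 Å (bond order 0.43). The location of the saddle point is the next question, and the calculation gives that the transition state comes at 57% of the stretch of the path in which the bonds change. On the position: the blind forecast that the transition state would be late does not hold: judged by how far the bond changes have come, the transition state is central.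

At the top of the path the calculation gives a 48.1 kcal/mol barrier in electronic energy above the minimum at the reactant end of the path at B3LYP-D3(BJ)/def2-SVP in the gas phase. A single-point energy on the same geometry gives a 49.9 kcal/mol barrier in electronic energy above the minimum at the reactant end of the path at ωB97M-V/def2-TZVP//B3LYP-D3(BJ)/def2-SVP in the gas phase. On the height: the blind forecast of 40.0 kcal/mol for the barrier in electronic energy above the minimum at the reactant end of the path at B3LYP-D3(BJ)/def2-SVP in the gas phase came out 8.1 kcal/mol too low.

Beyond the saddle point the same pair of atoms remains the thing to look at, now on the product side. There, at 76% of the stretch of the path in which the bonds change the electronic energy at B3LYP-D3(BJ)/def2-SVP in the gas phase is 41.1 kcal/mol above the minimum at the reactant end of the path, with C4-C7 at 2.03 Å (bond order 0.76). What remains is the form of the profile as a whole. On the course of the path: the blind forecast that the path would run in one stage holds: the path runs in one stage.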